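Notes to self on the fragmentation of `[H]/[N:4]=[CH:3]/[O:1][C:7](=O)[CH3:2]`. Bond bookkeeping: N4-H2 forms, while C2-H2 breaks and C7-O1 breaks. Alongside these, C2-C7 rises to a double bond, O1-C3 rises to a double bond, and C3-N4 drops to a single bond. The whole step written out is `[H]/[N:4]=[CH:3]/[O:1][C:7](=O)[CH3:2]>>O=[C:7]=[CH2:2].[NH2:4][CH:3]=[O:1]`.

Reading the connectivity: H2 sits on the methyl carbon C2, C2 is attached to the acyl carbon C7, C7 hangs on O1, O1 on C3, and C3 carries the imine nitrogen N4. Handing H2 across to N4 closes the loop, and at the saddle point the reacting atoms form a ring of six atoms. The products are `[CH2:2]=[C:7]=O`, which keeps C2 and C7, and `[NH2:4][CH:3]=[O:1]`, which keeps O1, C3, N4 and the transferred H2.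

One convention, then I stop repeating it: the level is B3LYP-D3(BJ)/def2-SVP in the gas phase and the energies are given in electronic energy, unless something else is named; a barrier is counted from the minimum at the reactant end of the path. The saddle point and the minima on both sides of it were optimised there; the remaining levels are single points on those structures.

Questions I want answered when I come back to this page. How high is the barrier at the geometry's own level? What does each of the remaining levels make of that barrier? What is the energy balance between the two ends of the path at each level? And how far is each barrier from the one at the geometry's own level?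

Barriers: keeping the structures of the saddle point and of the minima on both sides as B3LYP-D3(BJ)/def2-SVP gave them, the barrier in electronic energy above the minimum at the reactant end of the path in the gas phase is 29.8 kcal/mol at B3LYP-D3(BJ)/def2-SVP, 30.1 kcal/mol at B3LYP/def2-SVP, 34.5 kcal/mol at M06-2X/def2-TZVP and 33.8 kcal/mol at ωB97M-V/def2-TZVP.

Reaction energies next, in the same order of levels. The geometry's own level gives a reaction energy of 9.5 kcal/mol in electronic energy between the minima at the two ends of the path at B3LYP-D3(BJ)/def2-SVP in the gas phase. With the dispersion term left off I get a reaction energy of 8.8 kcal/mol in electronic energy between the minima at the two ends of the path at B3LYP/def2-SVP//B3LYP-D3(BJ)/def2-SVP in the gas phase. The third entry is a reaction energy of 10.4 kcal/mol in electronic energy between the minima at the two ends of the path at M06-2X/def2-TZVP//B3LYP-D3(BJ)/def2-SVP in the gas phase. The fourth is a reaction energy of 9.5 kcal/mol in electronic energy between the minima at the two ends of the path at ωB97M-V/def2-TZVP//B3LYP-D3(BJ)/def2-SVP in the gas phase.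

Now the shifts in the barrier, one level per line of thought. Set against B3LYP-D3(BJ)/def2-SVP, B3LYP/def2-SVP//B3LYP-D3(BJ)/def2-SVP moves the barrier, counted from the minimum at the reactant end of the path, by 0.4 kcal/mol, which counts as about the same, both in electronic energy in the gas phase. Set against B3LYP-D3(BJ)/def2-SVP, M06-2X/def2-TZVP//B3LYP-D3(BJ)/def2-SVP raises the barrier, counted from the minimum at the reactant end of the path, by 4.8 kcal/mol, both in electronic energy in the gas phase. Set against B3LYP-D3(BJ)/def2-SVP, ωB97M-V/def2-TZVP//B3LYP-D3(BJ)/def2-SVP raises the barrier, counted from the minimum at the reactant end of the path, by 4.0 kcal/mol, both in electronic energy in the gas phase.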